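In the reaction `Fc1c(F)c(F)c([C:5]2=[CH:1][C:7](=[O:10])[C:9](=[O:8])[O:4]2)c(F)c1F>>Fc1c(F)c(F)c([C:5]([CH:1]=[C:7]=[O:10])=[O:4])c(F)c1F.[C-:9]#[O+:8]`, a pentafluorophenyl group sits on C5, a single hydrogen sits on C1, and two carbonyl groups stand next to each other at C7 and C9. As drawn, from left to right, this step is a loss of carbon monoxide from a furan-2,3-dione to an alpha-oxoketene. The reactant `[O:10]=[C:7]1[CH:1]=[C:5](c2c(F)c(F)c(F)c(F)c2F)[O:4][C:9]1=[O:8]` is built on a five-membered ring of four carbons and one oxygen, which runs from O4 through C5, C1 and C7 to C9 and back to O4. C5 and C1 share the one carbon-carbon double bond of this ring. C5 carries the aryl group and the ring oxygen O4. C7 is a ketone carbon: it holds O10 by a double bond and is bonded to C1 and C9. C9 is the carbonyl carbon of a cyclic ester: it holds O8 by a double bond and is bonded to O4 and C7. Five fluorines occupy every remaining position of the aryl ring, two of them on the carbons beside the one bonded to C5, and none stands on a reacting atom. The product side holds two molecules, `[O:10]=[C:7]=[CH:1][C:5](=[O:4])c1c(F)c(F)c(F)c(F)c1F` and `[C-:9]#[O+:8]`. Two bonds break, O4-C9 and C9-C7. Both belong to C9, so the ring opens on each side of that atom. C9-O8 rises to a triple bond, and the diatomic product is drawn with a formal negative charge on C9 and a formal positive charge on O8. O4-C5 rises to a double bond. C1-C5 drops to a single bond. C7-C1 rises to a double bond. The open-chain product has a new ketone at C5, which bears the aryl group and O4, and a ketene unit in which C1 keeps its hydrogen and C7 is doubly bonded to both C1 and O10. Both barriers count from the reactant at its lowest located minimum, at B3LYP-D3(BJ)/def2-SVP in the gas phase, with geometries and harmonic frequencies of that level; in this class one molecule passes through the saddle point. The energy that vibrations keep at absolute zero, the zero-point energy, differs between starting point and saddle point: that difference is added. 27.0 kcal/mol in electronic energy, 24.3 kcal/mol with zero-point energy: a correction of -2.7 kcal/mol. 313 reactions of the class are counted: their median correction is -2.8 kcal/mol, and four of five run from -3.0 kcal/mol to -2.5 kcal/mol. What to try on a further reaction of the class: take off 2.8 kcal/mol, allow a margin of 0.3 kcal/mol; at least four cases in five stayed inside that. For this reaction the median correction gives 24.2 kcal/mol, the computed barrier 24.3 kcal/mol: a gap of 0.1 kcal/mol, inside the margin.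

How often such an estimate holds was counted on some computed cases of the class; for further cases it may hold less often.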